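I read the drawings before anything else. The hydrogen member is `C[C:1](C)=[N:4]/[C:7](C)=[CH:9]/N>>C[C:1]1(C)[N:4]=[C:7](C)[CH:9]1N`. The methyl member is `C[C:1](C)=[N:4]/[C:7](C)=[C:9](\C)N>>C[C:1]1(C)[N:4]=[C:7](C)[C:9]1(C)N`. In both reactants C1 carries two methyl groups and is double-bonded to N4. N4 is single-bonded to C7, which carries one methyl group. C7 is double-bonded to C9, and C9 carries an amino group. The one thing that varies is the other group on C9: a hydrogen atom or a methyl group.

Which bonds must change? C1-C9 forms, and that gives a ring of four atoms: C1, N4, C7, C9. In the drawings C1-N4 drops to a single bond, C7-N4 rises to a double bond, and C7-C9 drops to a single bond. The varied group therefore sits directly on one of the two atoms that gain the new bond. I note that and move on.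

Now the blind view from the structures alone. The forecaster reasoned that a closure of this kind would depend mostly on how much room the two joining carbons leave each other. It reasoned that the two methyl groups on C1 would weigh on both members alike. The added methyl group on C9 was expected to press against that pair at the transition state. The forecaster thought that the amino group would help both members equally. A slight electronic assistance from the added methyl group might exist, but the forecaster judged that it would count for little beside the spatial penalty. The hydrogen member should therefore close with the smaller climb, and the forecaster expected a definite gap between the two.

I need energies now, and here is the convention: what follows is electronic energy at B3LYP-D3/TZVP in the gas phase wherever nothing else is named, with each barrier counted from the reactant as the data set optimised it on its own. The energies are the RGD1 data set's own, at B3LYP-D3/TZVP; the set assigned each saddle point to its reaction with a trained classifier and reports no path followed from any of them at a DFT level; bond orders and charges are ours, at B3LYP-D3(BJ)/def2-SVP on the data set's geometries.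

On which member sits where: the blind forecast that the hydrogen member would have the lower barrier holds: the barrier in electronic energy at B3LYP-D3/TZVP in the gas phase (above the reactant as the data set optimised it on its own) for the methyl member, 36.2 kcal/mol, is higher than that for the hydrogen member, 32.8 kcal/mol. The calculation gives the difference directly: the barrier in electronic energy at B3LYP-D3/TZVP in the gas phase (above the reactant as the data set optimised it on its own) of the methyl member lies 3.4 kcal/mol above that of the hydrogen member. On the size of that gap: the blind forecast of 3.0 kcal/mol for the gap by which the hydrogen member would lie below the other, both barriers taken in electronic energy at B3LYP-D3/TZVP in the gas phase (above the reactant as the data set optimised it on its own), came out 0.4 kcal/mol too small, which counts as a hit.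

Next I look at each saddle point. The group stands on C9. The bond I ask about is C1-C9. The calculation finds that C9-C1 at the transition state of the methyl member, 2.20 Å, is longer than C1-C9 at the transition state of the hydrogen member, 2.16 Å. On position, the transition state is central in both members.

Then the charges on the two joining carbons; a word on definitions: bond orders are Wiberg bond orders in the IAO basis and charges are IAO charges, at B3LYP-D3(BJ)/def2-SVP on the data set's geometries. For the substituted atom, the charge on C9 at the transition state of the hydrogen member, -0.10 e, is more negative than that at the transition state of the methyl member, 0.07 e. For its partner, the charge on C1 at the transition state of the hydrogen member, 0.13 e, and that at the transition state of the methyl member, 0.12 e, are about the same.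

What remains is the product side of each step. The calculation finds that the reaction energy in electronic energy at B3LYP-D3/TZVP in the gas phase (between the molecules of the two sides, each as the data set optimised it on its own) for the methyl member, 10.5 kcal/mol, is higher than that for the hydrogen member, 6.6 kcal/mol.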